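`C[C:9](C(C(F)(F)F)C(F)(F)F)([CH3:7])[N+:4](C)(C)[O-:5]`

The carbon C9 of `C[C:9](C(C(F)(F)F)C(F)(F)F)([CH3:7])[N+:4](C)(C)[O-:5]` bears four groups: N4, the methyl carbon C7, a methyl group with no label, and a methine carbon that carries two trifluoromethyl groups. N4 has a formal plus charge and bears two methyl groups besides C9 and O5. O5 has the formal minus charge and is bonded to N4 alone. This molecule is a tertiary amine oxide. H7 is one of the three hydrogens on C7.

The reaction as drawn is `C[C:9](C(C(F)(F)F)C(F)(F)F)([CH3:7])[N+:4](C)(C)[O-:5]>>C[C:9](C(C(F)(F)F)C(F)(F)F)=[CH2:7].C[N:4](C)[OH:5]`. As drawn, from left to right, this step is a Cope elimination.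

Which bonds are lost, and which atom takes the hydrogen? Two bonds break: H7-C7 on the carbon side, and C9-N4 between the quaternary carbon and the nitrogen. One new bond forms, H7-O5, and it joins the oxide oxygen to the hydrogen from C7.

What is new in the products? The first product is the alkene `[CH2:7]=[C:9](C)C(C(F)(F)F)C(F)(F)F`, in which C7-C9 rises to a double bond. C7 is now a methylene end, and C9 bears the methyl group and the methine carbon with its two trifluoromethyl groups. The second product is the hydroxylamine `C[N:4](C)[OH:5]`, in which O5 bears the former H7 and the formal charges on N4 and O5 are gone.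

On geometries from B3LYP-D3(BJ)/def2-SVP throughout: electronic energies in the gas phase, with barriers from the reactant at its lowest located minimum. The barrier of this step: 7.3 kcal/mol at B3LYP-D3(BJ)/def2-SVP; 8.3 kcal/mol at B3LYP-D3(BJ)/def2-TZVP; the move, +1.0 kcal/mol. In its class 81 steps are computed alike, median move +2.8 kcal/mol; between +1.5 kcal/mol and +3.7 kcal/mol fall eight of ten moves: this step lies under the lower end of that span. For a next step computed alike, put the B3LYP-D3(BJ)/def2-TZVP barrier at the B3LYP-D3(BJ)/def2-SVP barrier plus the class's median, allowance 1.3 kcal/mol: of the steps counted, eight of ten or more bear that out. With nothing added this step's barriers at B3LYP-D3(BJ)/def2-SVP and at B3LYP-D3(BJ)/def2-TZVP lie 1.0 kcal/mol apart; with the median added the sum reads 10.1 kcal/mol and misses by 1.8 kcal/mol: outside the allowance; here the barrier at B3LYP-D3(BJ)/def2-SVP taken as it is lies nearer than the sum. The 81 steps counted do not include this step. On the same geometries the more reliable ωB97M-V/def2-TZVP gives this step a barrier of 16.6 kcal/mol.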